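Start with what sits on the reacting atoms in the reaction as drawn: `C[C:6]#[N+:7][CH2-:5].COc1ccccc1[C:1]#[C:8]C>>COc1ccccc1[C:1]1=[C:8](C)[C:6](C)=[N:7][CH2:5]1`. The ylide on the left is a chain of C5, N7 and C6. C5 is a methylene end that bears two hydrogens and no other group, and it carries the formal negative charge. N7, in the middle, carries the formal positive charge and has no substituent. C6, at the other end of the chain, bears one methyl group and is joined to N7 by a triple bond. The alkyne has C1 and C8 as its triple-bonded carbons. C8 bears a methyl group. C1 bears a phenyl ring, and the ring carbon next to the one holding C1 carries a methoxy group, so an oxygen substituent stands ortho to the alkyne.

The step drawn here, read from left to right, is a 1,3-dipolar cycloaddition of a nitrile ylide to an alkyne.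

Two new bonds are drawn. C6-C8 forms between the ylide carbon that bears a methyl group and the alkyne carbon that bears a methyl group. C5-C1 forms between the methylene end and the alkyne carbon that bears the aryl group. No bond between labelled atoms breaks as drawn. C6-N7 is a triple bond on the left and a double bond on the right, and C8-C1 is likewise a triple bond on the left and a double bond on the right. C5 is bonded to N7 on both sides of the arrow, and the product is drawn with no formal charges.

The product holds a ring of five atoms, made up of C1, C8, C6, N7 and C5. Read around that ring: C1 carries the methoxyphenyl group and is double-bonded to C8; C8 carries its methyl group and is joined to C6 by a new single bond; C6 carries its methyl group and is double-bonded to N7; N7 is bonded to C5, a ring methylene with its two hydrogens; and C5 closes the ring back to C1. The two methyl-bearing ring carbons therefore stand side by side, and the aryl-bearing carbon stands next to the methylene. At the saddle point the reacting atoms form a ring of five atoms.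

At B3LYP-D3(BJ)/def2-SVP in the gas phase: electronic energies, counted from the complex of the two partners; a bond's progress is the share made of its change in Wiberg bond order between the path's two ends. The step has a barrier of 14.6 kcal/mol and a reaction energy of -82.8 kcal/mol. The saddle point has C6-C8 at 2.35 Å (bond order 0.23) and C5-C1 at 2.59 Å (bond order 0.17). At the saddle point the two forming bonds have come 19% of their way on the mean; its class, 207 steps computed alike, has a median of 19%, with eight of ten from 16% to 20%: this step lies at that median. These steps split at their median reaction energy, -86.8 kcal/mol: the more downhill half has its saddle points at a median of 18%, the other half at 19%: within a point of each other: in this class the two halves do not part; this step is of the less downhill half. Beside two other classes computed alike, from the most downhill on, each with its median reaction energy and the median of how far the bonds have come at its saddle points: this step's class, 207 steps: -86.8 kcal/mol, 19%; a Chapman rearrangement, 144 steps: -18.8 kcal/mol, 46%; a [2,3] rearrangement of an allyl sulfinate to an allyl sulfone, 38 steps: +3.2 kcal/mol, 46%. Eight of ten or more of the steps of this step's class keep within 3 points of its median; allow for as much on a next step of the class. At the more reliable ωB97M-V/def2-TZVP the median reaction energy for the [2,3] rearrangement of an allyl sulfinate to an allyl sulfone would be about -11 kcal/mol in place of +3.2 kcal/mol, so over half of the steps counted for it are downhill, not uphill.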